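`C[C:8](C)=[N+:3]=[N-:4].COC(=O)C[C:9]#[CH:2]>>COC(=O)C[C:9]1=[CH:2][N:4]=[N:3][C:8]1(C)C`

`C[C:8](C)=[N+:3]=[N-:4].FC(F)[C:9]#[CH:2]>>C[C:8]1(C)[N:3]=[N:4][CH:2]=[C:9]1C(F)F`

The two reactions drawn here belong to one class: read from left to right, each is a 1,3-dipolar cycloaddition of a diazo compound to an alkyne.

The diazo compound is the same in the (methoxycarbonyl)methyl member and the difluoromethyl member: a chain C8, N3, N4, with two methyl groups on C8 and N4 at the free end. Each alkyne is terminal: C2 carries a hydrogen and C9 carries the substituent. The bond changes are the same in both reactions. C8-C9 forms and N4-C2 forms, and no bond breaks as drawn. C8-N3 drops to a single bond, and C9-C2, a triple bond in the alkyne, is a double bond in the product. The one group that is changed sits on C9, an atom of the new bond C8-C9. In the (methoxycarbonyl)methyl member it is a methylene joined to C9 that carries a methyl ester; in the difluoromethyl member it is a single carbon joined to C9 that carries two fluorine atoms and one hydrogen. Each product is a five-membered ring of C8, N3, N4, C2 and C9, with C8 a saturated carbon holding its two methyl groups, a double bond between N3 and N4, and a double bond between C2 and C9, the changed group standing on C9.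

No lower barrier is named where the two lie within 1.0 kcal/mol; both media are asked on one set of geometries, optimised in the gas phase; for either member a barrier is the height above the separated molecules; electronic energy and the level B3LYP-D3(BJ)/def2-SVP hold for every barrier here. The barriers in the gas phase are 9.2 kcal/mol for the (methoxycarbonyl)methyl member and 3.1 kcal/mol for the difluoromethyl member; the difluoromethyl member's is the lower by 6.1 kcal/mol. The (methoxycarbonyl)methyl member's barrier stands at 10.7 kcal/mol and the difluoromethyl member's at 4.4 kcal/mol in a conductor-like polarizable continuum model of toluene; the gap is 6.3 kcal/mol, and the lower barrier is the difluoromethyl member's. With the change of medium the (methoxycarbonyl)methyl member's barrier moves by +1.5 kcal/mol and the difluoromethyl member's by +1.3 kcal/mol; with its sign, as the difluoromethyl member's barrier less the (methoxycarbonyl)methyl member's, the gap reads -6.1 kcal/mol and then -6.3 kcal/mol: a move of 0.2 kcal/mol. Among 326 counted pairs that 312 reactions of the class form, barriers move by 0.9 kcal/mol in the median, gaps by 0.3 kcal/mol, each taken without its sign; in eight of ten pairs the gap moves by 0.7 kcal/mol at most; among the 225 pairs with a called gap in the gas phase the order is the same in the conductor-like model of toluene for 211, the other way round for none and too close to call for 14; this pair is one of those counted. Should a further pair of this class come up, what the gap is in the gas phase serves as the estimate in the conductor-like model of toluene, and 0.7 kcal/mol is what eight of ten keep within; a single barrier is another matter: its median move, 0.9 kcal/mol, is at least twice the gap's, 0.3 kcal/mol; how true the continuum model is lies outside these numbers. The gap of this pair moves by 0.2 kcal/mol, which lies within the 0.7 kcal/mol of eight in ten; and the order stands: the lower barrier is the difluoromethyl member's in the gas phase and in the conductor-like model of toluene.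

How often such an estimate holds was counted on some computed cases of the class; for further cases it may hold less often.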